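`c1cc2c(nc(-c3c(cc(cc3F)C(=O)NC)F)n2[CH2:2][C@@H:5]2[CH2:1][CH2:7][CH2:6][NH:4][CH2:3]2)cc1C`

Every bond and the configuration at C5 persist across this step, and start and end are drawn alike: `c1cc2c(nc(-c3c(cc(cc3F)C(=O)NC)F)n2[CH2:2][C@@H:5]2[CH2:1][CH2:7][CH2:6][NH:4][CH2:3]2)cc1C`. What happens here is a piperidine ring passing out of its chair. The moving atoms are C5, C3, N4, C6, C7 and C1, which close that ring, with N4 bonded to C3 and C6 and carrying H4. The origin of the coordinates and energies is a neural network potential, OrbMol v2. The only ring substituent apart from hydrogen sits on C5: the methylene C2, which joins the ring to a nitrogen of a benzimidazole. That fused system bears a methyl group on its benzene part. On the carbon between its nitrogens it holds a benzene ring with fluorine on both sides of the link and, opposite the link, an amide whose nitrogen bears a methyl group. All of this hangs from C2. The drawing leaves several matters open. Is C2 axial or equatorial at the start, and where does H4 point? What shape does the step reach? How does the geometry at N4 respond, and how deep is the ring's pucker at each point? The chair is the one in which C2 on C5 is axial and H4 on N4 is equatorial. Whether this chair is the lower of the two was not computed. From the chair the ring moves to a boat-like form. The path between them passes the saddle point, and the shape can be read at each stop. The total of the bond angles around N4 moves from about 330° through 342° in the transition state to about 335°. The total pucker of the ring goes from 0.58 Å in the chair to 0.57 Å in the transition state and to 0.75 Å in the boat-like form. The zero is the first minimum, with gas-phase electronic energy. The ring crosses a barrier of 11.3 kcal/mol. The barrier rests on one initial conformer. Counted from the start, the final form is 6.7 kcal/mol higher. The boat-like form faces 4.6 kcal/mol for the reverse step. The potential was built to copy ωB97M-V/def2-TZVPD. These energies belong to this one step of this one molecule. The opposite chair lies beyond this step and was not computed.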